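The bonds to be made and broken stand in `CCC(=O)c1cc[c:7]([O:9][C:3](C)=[S:6])cc1>>CCC(=O)c1cc[c:7]([S:6][C:3](C)=[O:9])cc1`: C7-S6 forms and C7-O9 breaks. The step drawn here, read from left to right, is a 1,3 shift of an aryl group from oxygen to sulfur in O-aryl thiono compounds. C7 is the ring carbon para to the propanoyl group, and it is the atom that changes partners. In the reactant, O9 joins C7 to C3, and S6 is the terminal atom doubly bonded to C3, which also carries a methyl group. In the product, S6 is the bridging atom between C7 and C3, and O9 is the terminal atom. C3 keeps both of these atoms throughout: no bond to it is drawn as made or broken. Read from left to right, O9-C3 rises to a double bond and C3-S6 drops to a single bond. The benzene ring and the ketone group are drawn alike on both sides.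

The saddle point and the minima on both sides were optimised at B3LYP-D3(BJ)/def2-SVP; the other two levels are single points on those structures. How high is the barrier at each level? How large is the gap between each single-point value and the value at the level of the optimisation? The setting, unless another is named: electronic energy, B3LYP-D3(BJ)/def2-SVP, the gas phase, with a barrier measured from the reactant at its lowest located minimum. For the passage from the reactant through the saddle point, the calculation finds a 40.0 kcal/mol barrier at B3LYP-D3(BJ)/def2-SVP in the gas phase, in electronic energy, above the reactant at its lowest located minimum. A single point on the same structures returns a 43.9 kcal/mol barrier at M06-2X/6-311+G(d,p)//B3LYP-D3(BJ)/def2-SVP in the gas phase, in electronic energy, above the reactant at its lowest located minimum. The remaining level brings a 40.5 kcal/mol barrier at PBE0-D3(BJ)/def2-SVP//B3LYP-D3(BJ)/def2-SVP in the gas phase, in electronic energy, above the reactant at its lowest located minimum.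

Now the energy of the whole step, from the reactant to the product. The optimised minima have a reaction energy of -10.9 kcal/mol at B3LYP-D3(BJ)/def2-SVP in the gas phase, in electronic energy, between the reactant and the product, each at its lowest located minimum. A single point on these minima yields a reaction energy of -10.6 kcal/mol at M06-2X/6-311+G(d,p)//B3LYP-D3(BJ)/def2-SVP in the gas phase, in electronic energy, between the reactant and the product, each at its lowest located minimum. The remaining level brings a reaction energy of -11.0 kcal/mol at PBE0-D3(BJ)/def2-SVP//B3LYP-D3(BJ)/def2-SVP in the gas phase, in electronic energy, between the reactant and the product, each at its lowest located minimum.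

The barriers can now be set against the level of the optimisation, in the same order. Going from B3LYP-D3(BJ)/def2-SVP to M06-2X/6-311+G(d,p)//B3LYP-D3(BJ)/def2-SVP, in electronic energy in the gas phase, raises the barrier, counted from the reactant at its lowest located minimum, by 3.9 kcal/mol. For the remaining single point, going from B3LYP-D3(BJ)/def2-SVP to PBE0-D3(BJ)/def2-SVP//B3LYP-D3(BJ)/def2-SVP, in electronic energy in the gas phase, moves the barrier, counted from the reactant at its lowest located minimum, by 0.5 kcal/mol: the two values count as about the same.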